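The question is how high the barrier of the step below lies and how long its two forming bonds are at the transition state. The drawn reaction is `N(C[C:5]#[CH:7])(Cc1ccc(c2ncccc12)O)C1CCN(CC1)Cc1ccccc1.C1CCC(CC1)[N:2]=[N+:9]=[N-:6]>>c1cc(CN2CCC(CC2)N(C[c:5]2[cH:7][n:2]([n:9][n:6]2)C2CCCCC2)Cc2c3cccnc3c(cc2)O)ccc1`. In the substrate, a tertiary amine nitrogen carries three groups: a propargyl chain with the alkyne C5-C7, a methylene on a hydroxyquinoline, and a carbon of a piperidine ring whose nitrogen bears a benzyl group. C5 bears the methylene of the chain, and C7 bears a hydrogen. In the cyclohexyl azide, N2 carries the ring, N9 is the central nitrogen and N6 is the terminal one. Two bonds form, C7-N2 and C5-N6. The product carries a five-membered triazole ring.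

The drawing shows a cycloaddition of an azide to a terminal alkyne that gives the 1,4-triazole.

The forecaster had the structures, the changing bonds, the method and the questions, but no number. The forecaster reasoned that neither partner was activated and that no strong donor-acceptor pairing would help. It expected the barrier to lie close to that of the simplest alkyl azide and alkyne pairs. It reasoned that the cost of bending the azide and the alkyne would dominate that barrier. The forecaster reasoned that N6 would approach closely, since it bore no substituent. The forecaster reasoned that the cyclohexyl group on N2 would resist close approach even to the open carbon C7. The forecaster assumed that azide additions would run slightly ahead at the terminal nitrogen. It therefore expected C5-N6 to be the shorter bond and C7-N2 the longer one.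

OrbMol v2 (a neural network potential) supplied both energies and geometries. The potential aims to copy ωB97M-V with def2-TZVPD. Energies and geometries both include a correction from a small network taught on like steps at the potential's target DFT level. Values are gas-phase electronic energy, counted from the two partners' complex.

For the height of the step, the calculation returns a 28.6 kcal/mol barrier. The blind forecast of 23.0 kcal/mol for the barrier ended up 5.6 kcal/mol too low. The step as a whole comes with a -66.2 kcal/mol reaction energy, from start to end of the path. Only one starting arrangement and conformer of the partners was followed.

Next comes the electronic picture of the saddle point. Charges and Wiberg bond orders are from GFN2-xTB. The transition state carries a bond order of 0.27 for C7-N2 in the transition structure and a bond order of 0.26 for C5-N6. Inside the alkyne and the azide stand a bond order of 2.57 for C7-C5, a bond order of 1.45 for N2-N9 and a bond order of 2.10 for N9-N6. The substrate has given up electron density at the saddle point, and the cyclohexyl azide has taken up electron density at the saddle point.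

For scale, the triazole of the product has C7-N2 at 1.35 Å at the path's end and C5-N6 at 1.36 Å at the end of the path.

Back at the transition state, the optimised structure shows C7-N2 at 2.09 Å in the transition structure. The forecast of 2.23 Å for C7-N2 ended up 0.14 Å too long. The other forming bond appears as C5-N6 at 2.20 Å at the saddle. The guess of 2.12 Å for C5-N6 turned out 0.08 Å too short.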